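What happens to the atoms in this step, and how far apart do its barriers lie in two kinds of calculation?

Look first at the groups on the reacting atoms in the step as drawn: `C[CH:1](C)[N+:8](C)(C)/C=[C-:2]/N>>C[CH:1](C)/[C:2](N)=C\[N:8](C)C`.

In this step a carbon-carbon bond forms and a carbon-nitrogen bond breaks; the steps of its class, steps that start from one molecule, taken from a public data set and computed anew, all share this pattern of bonds between the same elements.

Of a structure only the changing bonds, and which of them have an atom in common, decide on membership; 10 non-hydrogen atoms is the largest member's size.

Start with the reactant, `C[CH:1](C)[N+:8](C)(C)/C=[C-:2]/N`, a single molecule that carries one formal positive and one formal negative charge. The positive charge stands on N8, a nitrogen with four carbon neighbours: two methyl groups, C1, and a methine carbon. C1 is the central carbon of an isopropyl group, so it bears two methyl groups and one hydrogen, and its fourth bond goes to N8. The negative charge stands on C2, which bears an amino group and is doubly bonded to that same methine carbon. One carbon therefore links N8 to C2, and C1 and C2 stand three bonds apart in the drawing. In this step C1-N8 breaks and C1-C2 forms, and the isopropyl group passes from N8 to C2. The product, `C[CH:1](C)/[C:2](N)=C\[N:8](C)C`, is neutral: C2 now bears the isopropyl group and the amino group, and N8 is an uncharged amine nitrogen with two methyl groups and the methine carbon as its neighbours.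

Geometries from B3LYP-D3(BJ)/def2-SVP; on them electronic energies in the gas phase, barriers from the minimum at the reactant end of the path.

This step's barrier reads 30.0 kcal/mol at B3LYP/def2-SVP and 30.6 kcal/mol at B3LYP-D3(BJ)/def2-SVP, a move by +0.6 kcal/mol.

Over 155 steps of the class, computed alike, that change has a median of +0.3 kcal/mol; its middle eight tenths run from -0.3 kcal/mol to +0.8 kcal/mol: this step lies inside that span.

A small median move, +0.3 kcal/mol: the allowance is what to mind; the barrier at B3LYP-D3(BJ)/def2-SVP of a next step computed alike is estimated by its barrier at B3LYP/def2-SVP with the class's median added, give or take 0.6 kcal/mol: of the steps counted, eight of ten or more bear that out.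

If nothing is added, this step's barrier at B3LYP/def2-SVP is 0.6 kcal/mol off the one at B3LYP-D3(BJ)/def2-SVP; the class's median added gives a sum of 30.3 kcal/mol, 0.3 kcal/mol away: within the allowance.

This step is one of the 155 steps counted. With the geometries unchanged, a better level, ωB97M-V/def2-TZVP, gives this step a barrier of 38.9 kcal/mol.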